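Student: What happens to the acyl azide rearrangement when a trimethylsiloxy group takes the place of a dimethylcarbamoyl group at the end of the chain?

Tutor: Start with what stays the same. Both `C[Si](C)(C)OC[CH2:6][C:4](=O)[N:7]=[N+:9]=[N-:3]` and `CN(C)C(=O)C[CH2:6][C:4](=O)[N:7]=[N+:9]=[N-:3]` carry the same reacting end: a methylene carbon, C6, joined to the carbonyl carbon C4, and on C4 the azide chain N7, N9, N3. In the same step, C6-C4 breaks, C6-N7 forms and N7-N9 breaks, while C4-N7 rises to a double bond and N9-N3 to a triple bond. N9 and N3 leave as dinitrogen, and an isocyanate remains.

Now the one difference. Bonded to C6 is a further carbon, and that carbon keeps all its bonds throughout. In the trimethylsiloxy member it carries the oxygen of the group. In the dimethylcarbamoyl member it carries the carbonyl carbon of the group. The change therefore sits one atom beyond the reacting atoms.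

That leaves two open questions. Does the barrier respond to a change at that distance? And do the bonds at the transition state respond?

Take the barrier. Here, barriers are counted from the reactant at its lowest located minimum; unless something else is named they are given in electronic energy, in the gas phase, at ωB97M-V/def2-TZVP//B3LYP-D3(BJ)/def2-SVP. For this pair of groups, going from the dimethylcarbamoyl member to the trimethylsiloxy member lowers the barrier in electronic energy above the reactant at its lowest located minimum at ωB97M-V/def2-TZVP//B3LYP-D3(BJ)/def2-SVP in the gas phase by 3.3 kcal/mol, from 30.2 kcal/mol to 26.9 kcal/mol.

Now the transition states, and how far each bond has changed. For this, the bond orders are of Wiberg's kind, in the IAO basis, at B3LYP-D3(BJ)/def2-SVP. The varied group stands closest to C6, and the bonds of that atom come up for questioning, then N7-N9.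

How do C6-C4 and C6-N7 stand against each other with the trimethylsiloxy group? At the transition state of the trimethylsiloxy member, C6-C4 and C6-N7 are about equally far along. And N7-N9 beside those two? At the transition state of the trimethylsiloxy member, C6-N7 is less advanced than N7-N9, and at the transition state of the trimethylsiloxy member, C6-C4 is less advanced than N7-N9.

Turn to the other group. At the transition state of the dimethylcarbamoyl member, N7-N9 is further along than C6-N7, and N7-N9 is further along than C6-C4 at the transition state of the dimethylcarbamoyl member.

Side by side, the two members are about the same in the C6-N7 distance, the C6-C4 distance, the N7-N9 distance, the mean share of their change in bond order that the three forming and breaking bonds have made and the synchronicity, all at the transition state. Where on the path does the saddle point lie? The transition state is early in both members.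

And where does the step end? In the calculation, the reaction energy in electronic energy between the separate, relaxed molecules of the two sides at ωB97M-V/def2-TZVP//B3LYP-D3(BJ)/def2-SVP in the gas phase for the dimethylcarbamoyl member, -51.5 kcal/mol, is higher than that for the trimethylsiloxy member, -53.7 kcal/mol.

A second pair of barriers stands beside the first, and the barrier in electronic energy above the reactant at its lowest located minimum at B3LYP-D3(BJ)/def2-SVP in the gas phase for the dimethylcarbamoyl member, 38.7 kcal/mol, is higher than that for the trimethylsiloxy member, 35.2 kcal/mol.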